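`c1c2c(nc(c1)N1C[C@@H](CC1)O)cc[c:2](Cl)[c:7]2[NH:6][C:4]([CH2:1]Sc1ccccc1)=[O:5]`

The moving part is the bond C4-N6. Here is the whole molecule: `c1c2c(nc(c1)N1C[C@@H](CC1)O)cc[c:2](Cl)[c:7]2[NH:6][C:4]([CH2:1]Sc1ccccc1)=[O:5]` The motion is a turn about the carbon-nitrogen bond in an N-aryl amide. I read the drawing atom by atom. C4 carries O5 and the methylene C1. C1 carries sulfur, and the sulfur carries a phenyl ring. N6 carries H6 and C7. C7 belongs to the benzene ring of a quinoline, and its neighbour C2 holds chlorine. The pyridine ring of that quinoline bears a hydroxypyrrolidine, joined through the pyrrolidine nitrogen. At the outset C7 stands on the side of O5, and at the finish H6 does. I note where my numbers come from. A neural network potential named OrbMol v2 supplied the coordinates and energies.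

The forecaster took the form at the outset as the usual relaxed secondary amide and the form at the finish as the less favoured one, with the aryl group facing C1. The barrier, in that reading, came mainly from breaking the overlap between the nitrogen lone pair and the carbonyl, and the aryl ring, hemmed in by the chlorine on C2 and by the fused ring, was thought to sit nearly perpendicular to the amide plane and compete little for that lone pair at the outset. At the top, the freed lone pair was given a little help from the aryl ring and its electron-poor nitrogen-containing ring, which took the barrier down slightly. The electron-withdrawing sulfur-bearing methylene was taken to strengthen the carbonyl's pull on nitrogen and push the barrier up slightly, and the loss of any weak contact between H6 and sulfur added a little more. Growing crowding between the aryl group and C1 toward the finish suggested that the top came late. With nothing around the molecule, the forecaster gave the polar form at the outset no extra stabilisation when settling on a barrier. The axis was expected to stretch almost to a single bond.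

Now I open the calculation. The potential stands in for ωB97M-V/def2-TZVPD. I take the energies first. Counting starts at the starting form, in gas-phase electronic energy, where nothing else is named. The calculation finds a saddle point 17.6 kcal/mol above the start in electronic energy, and with it a barrier of 17.2 kcal/mol in free energy at 298 K, low modes treated after Grimme. One starting conformer underlies the barrier. The guess for the barrier in electronic energy, 17.0 kcal/mol, was 0.6 kcal/mol too low. How do the two ends compare? The end minus the start is 0.2 kcal/mol in electronic energy, too little to call one the lower. In free energy at 298 K, end minus start is -0.1 kcal/mol. Only one of the two paths over the top was computed.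

How far does the axis stretch? At the top C4-N6 reads 1.45 Å; it is 1.37 Å at the outset and 1.37 Å at the finish. The guess for the axis at the saddle point, 1.43 Å, proved 0.02 Å too short. C4-C1 is 1.52 Å at the outset, 1.51 Å at the top and 1.52 Å at the finish. Where do the atoms on N6 go? The dihedral angle O5-C4-N6-H6 is about -165° at the outset, 57° at the top and about 0° at the finish. The torsion O5-C4-N6-C7 reads -73° at the top, against about -10° at the outset and about -175° at the finish. At the top C7 and H6 straddle the carbonyl plane and lean toward O5. What happens at the nitrogen itself? The sum of the three bond angles at N6 moves from 356° through about 340° at the top to 360°. Does the quinoline stay put? The group joined through N6-C7 turns as well. The twist about N6-C7 (zero when flat) goes from about 65° at the outset to about 30° at the top and to about 75° at the finish.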